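`CCC1=[C:3](C(=O)OC)[C@H:10]2[N:8]=[N:5][C@:1]1(C)[N:7]=[N:6]2`

Let us start with what sits around the reacting atoms. C1 is quaternary: it carries a methyl group, is bonded to N5 and N7, and is joined to the alkene carbon that bears the ethyl group. C10 carries one hydrogen, is bonded to N6 and N8, and is joined to C3, which bears the ester group. On the board the step reads `CCC1=[C:3](C(=O)OC)[C@H:10]2[N:8]=[N:5][C@:1]1(C)[N:7]=[N:6]2>>CCc1[c:1](C)[n:5][n:8][cH:10][c:3]1C(=O)OC.[N:6]#[N:7]`.

The step drawn here, read from left to right, is a retro-Diels-Alder loss of dinitrogen from the bicyclic adduct of an azine and an alkyne.

Two bonds break, C1-N7 and N6-C10. N6 and N7 leave as dinitrogen, while N5 and N8 stay in the six-membered ring that also holds C1, C10, C3 and the ethyl-bearing carbon.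

What would we expect from these structures alone? The forecaster reasoned that the new ring and the dinitrogen molecule would both be strongly stabilizing. It reasoned that the transition state should then resemble the reactant and come early. The forecaster expected a facile loss of the bridge, since the bridge bonds should be weak and the incipient ring and triple bond should lower the saddle point. The forecaster thought that the quaternary carbon C1 could stabilize developing radical or positive character better than the methine carbon C10. It reasoned that the ester group on C3 would discourage charge build-up at C10. The forecaster expected C1-N7 to lengthen ahead of N6-C10. The path should run in one stage, through a single transition state with no intermediate.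

Now we walk the path from the reactant end. Barriers are counted from the minimum at the reactant end of the path; unless something else is named they are given in electronic energy, in the gas phase, at B3LYP-D3(BJ)/def2-SVP. Bond orders are Wiberg bond orders in the IAO basis and charges are IAO charges.

We put our finger on C1-N7 and N6-C10: 3% into the stretch of the path in which the bonds change, the electronic energy at B3LYP-D3(BJ)/def2-SVP in the gas phase stands at 0.4 kcal/mol above the minimum at the reactant end of the path; C1-N7 is 1.60 Å long (bond order 0.82), N6-C10 is 1.57 Å long (0.85).

Where does the transition state lie? The transition state comes at 15% of the stretch of the path in which the bonds change. The blind forecast that the transition state would be early holds: judged by how far the bond changes have come at the transition state, 24% on average (under 40% early, over 60% late), the transition state is early; the per cent of the stretch says where it lies on the way, which is another measure.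

How high is the saddle point? The calculation gives a 2.2 kcal/mol barrier in electronic energy above the minimum at the reactant end of the path at ωB97M-V/def2-TZVP//B3LYP-D3(BJ)/def2-SVP in the gas phase. Beside it stands a 1.3 kcal/mol barrier in electronic energy above the minimum at the reactant end of the path at B3LYP-D3(BJ)/def2-SVP in the gas phase. The blind forecast of 20.0 kcal/mol for the barrier in electronic energy above the minimum at the reactant end of the path at B3LYP-D3(BJ)/def2-SVP in the gas phase was 18.7 kcal/mol too high.

Do C1-N7 and N6-C10 change one after the other? The blind forecast that C1-N7 would change before N6-C10 along the path does not hold: along the path C1-N7 and N6-C10 change together. C1-N7 reaches half of its change at 32% of the stretch of the path in which the bonds change, and N6-C10 reaches half of its change at 34% of that stretch. Concerning the shape of the path, the blind forecast that the path would run in one stage holds: along the path the bonds change in one stage.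

We read C1-N7 and N6-C10 once more: 52% into the stretch of the path in which the bonds change, the electronic energy at B3LYP-D3(BJ)/def2-SVP in the gas phase stands at 14.5 kcal/mol below the minimum at the reactant end of the path; C1-N7 is 2.06 Å long (bond order 0.23), N6-C10 is 2.03 Å long (0.25).

At 52% of that stretch the path is not yet at its end: the energy there lies 43.9 kcal/mol above the minimum at the product end of the path. The calculation finds a reaction energy in electronic energy between the minima at the two ends of the path at B3LYP-D3(BJ)/def2-SVP in the gas phase that comes to -58.4 kcal/mol.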